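What sits on the reacting atoms in `CCC(=O)C[N:4](C)C.[CH3:5][Br:2]>>CCC(=O)C[N+:4](C)(C)[CH3:5].[Br-:2]`? N4 carries two methyl groups and a methylene group, and that methylene is bonded to a ketone carbonyl carbon, which in turn bears an ethyl group. C5 is a methyl carbon with three hydrogens, and its fourth bond goes to Br2. On the right-hand side N4 carries four carbons and a formal positive charge, and Br2 stands alone as a bromide anion. So two bonds change: N4-C5 forms and C5-Br2 breaks.

As drawn, from left to right, this step is a Menshutkin reaction (an amine with an alkyl halide).

What would the structures alone lead one to expect? The forecaster reasoned that the carbonyl would pull electron density through the methylene. It thought the nitrogen lone pair would be less available on that account. A small methyl carbon and a good leaving group should make C5 an easy target. The barrier was expected to be pushed up a little by the nearby carbonyl. The forecaster reasoned that the separated ions should lie below the neutral reactants. It reasoned that the new N4-C5 bond and the solvated ions should outweigh the lost C5-Br2 bond. It expected the carbonyl to temper the stability of the cation.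

Before any height can be named, one has to know what is being counted, and from where. Energies are given in electronic energy at ωB97M-V/def2-TZVP//B3LYP-D3(BJ)/ma-def2-SVP (with p functions on hydrogen) in a conductor-like polarizable continuum model of acetonitrile, unless something else is named, and a barrier is counted from the separated molecules; the geometries were optimised in that medium too.

How high, then, is the saddle point? The calculation gives a barrier of 12.0 kcal/mol in electronic energy above the separated molecules at ωB97M-V/def2-TZVP//B3LYP-D3(BJ)/ma-def2-SVP (with p functions on hydrogen) in a conductor-like polarizable continuum model of acetonitrile. The blind forecast of 22.0 kcal/mol for the barrier in electronic energy above the separated molecules at ωB97M-V/def2-TZVP//B3LYP-D3(BJ)/ma-def2-SVP (with p functions on hydrogen) in a conductor-like polarizable continuum model of acetonitrile came out 10.0 kcal/mol too high.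

Is a bare electronic energy enough? Zero-point energy is the vibrational energy that a molecule keeps even at absolute zero. Bringing it in leaves a barrier of 13.6 kcal/mol in electronic energy with zero-point energy above the separated molecules at ωB97M-V/def2-TZVP//B3LYP-D3(BJ)/ma-def2-SVP (with p functions on hydrogen) in a conductor-like polarizable continuum model of acetonitrile. What about enthalpy? Here the count stands at a barrier of 13.5 kcal/mol in enthalpy above the separated molecules at ωB97M-V/def2-TZVP//B3LYP-D3(BJ)/ma-def2-SVP (with p functions on hydrogen) in a conductor-like polarizable continuum model of acetonitrile. Free energy is the next thing to ask for, and it comes out as a barrier of 23.9 kcal/mol in free energy (harmonic, 1 atm) above the separated molecules at ωB97M-V/def2-TZVP//B3LYP-D3(BJ)/ma-def2-SVP (with p functions on hydrogen) in a conductor-like polarizable continuum model of acetonitrile. Does that number depend on how the low modes are handled? A second treatment yields a barrier of 24.6 kcal/mol in free energy (low modes after Grimme, 1 atm) above the separated molecules at ωB97M-V/def2-TZVP//B3LYP-D3(BJ)/ma-def2-SVP (with p functions on hydrogen) in a conductor-like polarizable continuum model of acetonitrile. Does it depend on the standard state as well? The calculation also holds a barrier of 22.0 kcal/mol in free energy (harmonic, 1 M) above the separated molecules at ωB97M-V/def2-TZVP//B3LYP-D3(BJ)/ma-def2-SVP (with p functions on hydrogen) in a conductor-like polarizable continuum model of acetonitrile and a barrier of 22.7 kcal/mol in free energy (low modes after Grimme, 1 M) above the separated molecules at ωB97M-V/def2-TZVP//B3LYP-D3(BJ)/ma-def2-SVP (with p functions on hydrogen) in a conductor-like polarizable continuum model of acetonitrile.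

One question remains, since every figure so far starts from the separated molecules. Can the count begin at another point, and how high is the saddle point then? The answer is a barrier of 11.3 kcal/mol in electronic energy above the complex of the two partners at ωB97M-V/def2-TZVP//B3LYP-D3(BJ)/ma-def2-SVP (with p functions on hydrogen) in a conductor-like polarizable continuum model of acetonitrile. Beside it stand a barrier of 15.7 kcal/mol in free energy (harmonic, 1 atm) above the complex of the two partners at ωB97M-V/def2-TZVP//B3LYP-D3(BJ)/ma-def2-SVP (with p functions on hydrogen) in a conductor-like polarizable continuum model of acetonitrile and a barrier of 14.1 kcal/mol in free energy (low modes after Grimme, 1 atm) above the complex of the two partners at ωB97M-V/def2-TZVP//B3LYP-D3(BJ)/ma-def2-SVP (with p functions on hydrogen) in a conductor-like polarizable continuum model of acetonitrile. What separates the two zeros? The barrier in electronic energy at B3LYP-D3(BJ)/ma-def2-SVP (with p functions on hydrogen) in a conductor-like polarizable continuum model of acetonitrile counted from the complex of the two partners and that counted from the separated molecules lie 0.6 kcal/mol apart, which counts as about the same. One caution: in a basis of this size each partner borrows the other's basis functions once the two are close, which lowers the complex and the transition state by a few kcal/mol against the separated molecules (basis-set superposition).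

Where does the step lead once the saddle point is passed? The path ends with a reaction energy of -25.1 kcal/mol in electronic energy between the minima at the two ends of the path at ωB97M-V/def2-TZVP//B3LYP-D3(BJ)/ma-def2-SVP (with p functions on hydrogen) in a conductor-like polarizable continuum model of acetonitrile. The same minima show a reaction energy of -26.5 kcal/mol in electronic energy between the minima at the two ends of the path at B3LYP-D3(BJ)/ma-def2-SVP (with p functions on hydrogen) in a conductor-like polarizable continuum model of acetonitrile. The separated species show a reaction energy of -22.0 kcal/mol in electronic energy between the separate, relaxed molecules of the two sides at ωB97M-V/def2-TZVP//B3LYP-D3(BJ)/ma-def2-SVP (with p functions on hydrogen) in a conductor-like polarizable continuum model of acetonitrile. The blind forecast of -18.0 kcal/mol for the reaction energy in electronic energy between the separate, relaxed molecules of the two sides at ωB97M-V/def2-TZVP//B3LYP-D3(BJ)/ma-def2-SVP (with p functions on hydrogen) in a conductor-like polarizable continuum model of acetonitrile came out 4.0 kcal/mol too high.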